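Reading this as a working chemist, I begin with what the forecaster had in front of it: the drawn structures, the bonds that change and the question asked. It saw no energy, no length and no bond order from the calculation.

The reaction as drawn is `[Cl:4][c:6]1nc2c(c(c1)Oc1cc3c(cc1)c(C)cc(o3)=O)cc(Br)cc2.c1cc(cc[c:9]1[O-:1])F>>c1(c[c:6]([O:1][c:9]2ccc(cc2)F)nc2c1cc(cc2)Br)Oc1ccc2c(oc(cc2C)=O)c1.[Cl-:4]`.

As drawn, the step is an attack of an anionic nucleophile on an aromatic carbon that bears a halogen.

In the substrate, C6 bears Cl4 and stands next to the ring nitrogen. In the 4-fluorophenoxide, the negative charge sits on O1, which is bonded to C9. Between the two sides of the drawing, the C6-O1 bond forms and the C6-Cl4 bond breaks.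

The forecaster reasoned that the ring nitrogen next to C6 could take up the negative charge as O1 adds. It judged the net effect of the aryloxy group to be small. It assumed chloride to be a good leaving group. The forecaster argued that an anion in the gas phase should be reactive, but that the charge on the phenoxide was stabilised. The forecaster concluded that a barrier should remain, since the attraction between the partners must be partly given up and charge must gather on the ring.

On the two changing bonds, the forecaster pictured a fairly central transition state. It expected C6-O1 to be well formed but longer than a normal single bond. It expected C6-Cl4 to be moderately stretched beyond its usual length.

Now the energies. Barriers start from the partners' complex, as gas-phase free energy (low modes after Grimme, at 298 K and 1 atm).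

OrbMol v2 (a neural network potential) gave the geometries and energies.

For this step the climb comes out as a barrier of 8.9 kcal/mol. The blind guess of 15.0 kcal/mol for the barrier turned out 6.1 kcal/mol too high. Across the whole step the calculation records a reaction energy that comes to -25.3 kcal/mol between the path's two minima, where the products lie together as one complex. The start is one located arrangement of the partners, in one conformer, which need not be the lowest.

How far have the bonds come at the saddle point? GFN2-xTB gave both the charges and the Wiberg bond orders. The saddle point shows a bond order of 0.46 for C6-O1 in the transition state, a bond order of 0.90 for C6-Cl4 and a bond order of 1.21 for C9-O1. On the two partners, the 4-fluorophenoxide has given up electron density at the saddle point, and the substrate has taken up electron density at the transition state.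

Next come the distances. For the new bond to O1, the optimised structures show a C6-O1 separation of 1.37 Å in the path's last minimum alongside a C6-O1 distance of 1.83 Å in the transition structure. The guess of 1.85 Å for C6-O1 proved 0.02 Å too long.

On the chlorine side, the same calculation returns C6-Cl4 of length 1.73 Å at the start of the path alongside a C6-Cl4 distance of 1.79 Å in the transition state. The forecast of 2.12 Å for C6-Cl4 was 0.33 Å too long. The potential aims to copy ωB97M-V with def2-TZVPD. To agree with DFT on like steps, the energy of the saddle point was lowered by three tenths of a kcal/mol.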